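The bonds to watch in `c1ccc([C:3]2=[N:5][C@@H:1](C3CC3)[CH2:6]2)cc1>>c1ccc([C:3](/[N:5]=[CH:1]/C2CC2)=[CH2:6])cc1` are C6-C1, C6-C3, N5-C1 and C3-N5. C6-C1 breaks, C6-C3 rises to a double bond, N5-C1 rises to a double bond, and C3-N5 drops to a single bond. The starting material is a four-membered ring with a phenyl group and a cyclopropyl group on it. The phenyl group stands on C3 and the cyclopropyl group on C1, and both stay where they are in the open product. As drawn, from left to right, this step is a four-electron ring opening of a 1-azetine.

The drawing tells me what has to change, and it leaves the cost open. How high is the saddle point between these two structures? When somebody quotes me "the barrier", what kind of energy is that number in, and where does the count start?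

The level is ωB97M-V/def2-TZVP//B3LYP-D3(BJ)/def2-SVP in the gas phase and the energies are given in electronic energy, unless something else is named; a barrier is counted from the reactant at its lowest located minimum. For the bare saddle point, the computed climb is a 33.0 kcal/mol barrier in electronic energy above the reactant at its lowest located minimum at ωB97M-V/def2-TZVP//B3LYP-D3(BJ)/def2-SVP in the gas phase.

What happens to that figure as the vibrations and the temperature come into the accounts? With zero-point energy in, the calculation has a 31.2 kcal/mol barrier in electronic energy with zero-point energy above the reactant at its lowest located minimum at ωB97M-V/def2-TZVP//B3LYP-D3(BJ)/def2-SVP in the gas phase. Enthalpy is next, with a 31.2 kcal/mol barrier in enthalpy above the reactant at its lowest located minimum at ωB97M-V/def2-TZVP//B3LYP-D3(BJ)/def2-SVP in the gas phase. In free energy, the step shows a 31.3 kcal/mol barrier in free energy (harmonic, 1 atm) above the reactant at its lowest located minimum at ωB97M-V/def2-TZVP//B3LYP-D3(BJ)/def2-SVP in the gas phase.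

The soft vibrations can be handled another way. The treatment of low modes after Grimme gives each vibration an entropy between that of a harmonic oscillator and that of a free rotor, closer to the rotor the softer the vibration, while zero-point energy and enthalpy stay harmonic. With the low modes handled that way, the figure is a 31.2 kcal/mol barrier in free energy (low modes after Grimme, 1 atm) above the reactant at its lowest located minimum at ωB97M-V/def2-TZVP//B3LYP-D3(BJ)/def2-SVP in the gas phase.

Now the standard state. The harmonic treatment then comes to a 31.3 kcal/mol barrier in free energy (harmonic, 1 M) above the reactant at its lowest located minimum at ωB97M-V/def2-TZVP//B3LYP-D3(BJ)/def2-SVP in the gas phase. The low-mode treatment comes to a 31.2 kcal/mol barrier in free energy (low modes after Grimme, 1 M) above the reactant at its lowest located minimum at ωB97M-V/def2-TZVP//B3LYP-D3(BJ)/def2-SVP in the gas phase.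

From where is the climb counted? The minimum at the reactant end of the path is a starting point of its own, and from it the calculation has a 33.0 kcal/mol barrier in electronic energy above the minimum at the reactant end of the path at ωB97M-V/def2-TZVP//B3LYP-D3(BJ)/def2-SVP in the gas phase.

Where does the step lead once the ring is open? The step carries a -2.0 kcal/mol reaction energy in electronic energy between the minima at the two ends of the path at ωB97M-V/def2-TZVP//B3LYP-D3(BJ)/def2-SVP in the gas phase. The same step shows a -6.3 kcal/mol reaction energy in electronic energy between the minima at the two ends of the path at B3LYP-D3(BJ)/def2-SVP in the gas phase.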